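The reactant `C[C:3]1=[N:2][C:9](=O)[CH:7](O)[NH:5][N:6]1C` is a six-membered ring. C3 carries a methyl group, is drawn with a double bond to N2 and is joined to N6, which bears a methyl group of its own. N2 is bonded to the carbonyl carbon C9, and C9 to C7, a carbon that carries a hydroxyl group and a hydrogen. C7 is bonded to N5, which bears one hydrogen, and N5 closes the ring at N6. In the step `C[C:3]1=[N:2][C:9](=O)[CH:7](O)[NH:5][N:6]1C>>[H]/[N:5]=[CH:7]\O.C/[C:3]([N:2]=[C:9]=O)=[N:6]\C` two ring bonds are lost: C7-C9 breaks and N6-N5 breaks. N5 and C7 leave as the small fragment `[H]/[N:5]=[CH:7]\O`, in which C7-N5 rises to a double bond. The atoms N6, C3, N2 and C9 remain joined in `C/[N:6]=[C:3](\C)[N:2]=[C:9]=O`, where N6-C3 rises to a double bond, C3-N2 drops to a single bond and C9-N2 rises to a double bond. At the transition state the reacting atoms form a ring of six atoms.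

What would one expect from these structures alone? The forecaster reasoned that the electrons reorganise through a closed loop, so it expected a single transition state and a path in one stage. The forecaster judged the bond between the two nitrogen atoms to be intrinsically weak, and it thought that the neighbouring imine at C3 should help the stretch. The forecaster argued that cutting C7-C9 should demand more reorganisation, since C9 would have to become a cumulated carbon while C7 would have to build its double bond to N5. It therefore expected N6-N5 to change before C7-C9. The forecaster thought that splitting two single bonds with no strong driving force should cost much energy, and it expected the barrier to be high for that reason. The forecaster assumed an unfavourable energy balance, so it expected a late transition state.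

Two conventions are needed for following the path: energies are given in electronic energy at B3LYP-D3(BJ)/def2-SVP in the gas phase, unless something else is named, and a barrier is counted from the minimum at the reactant end of the path, and by bond order is meant the Wiberg bond order in the IAO basis, by charge the IAO charge. The place to look at is the top of the climb, with attention to the two breaking ring bonds: 50% into the stretch of the path in which the bonds change, the electronic energy at B3LYP-D3(BJ)/def2-SVP in the gas phase stands at 41.1 kcal/mol above the minimum at the reactant end of the path; C7-C9 is 1.85 Å long (bond order 0.52), N6-N5 is 2.01 Å long (0.45). As for the saddle point itself, the transition state lies at 51% of the stretch of the path in which the bonds change. Regarding its position, the blind forecast that the transition state would be late does not hold: judged by how far the bond changes have come, the transition state is central. The height of the climb comes out as a barrier of 41.1 kcal/mol in electronic energy above the minimum at the reactant end of the path at B3LYP-D3(BJ)/def2-SVP in the gas phase. A single-point energy on the same geometry yields a barrier of 47.6 kcal/mol in electronic energy above the minimum at the reactant end of the path at ωB97M-V/def2-TZVP//B3LYP-D3(BJ)/def2-SVP in the gas phase. The blind forecast of 42.0 kcal/mol for the barrier in electronic energy above the minimum at the reactant end of the path at B3LYP-D3(BJ)/def2-SVP in the gas phase came out 0.9 kcal/mol too high, which counts as a hit.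

How do the two cleavages stand to one another? In the computed bond orders, N6-N5 reaches half of its change at 46% of the stretch of the path in which the bonds change, and C7-C9 reaches half of its change at 54% of that stretch. As to the sequence, the blind forecast that N6-N5 would change before C7-C9 along the path has the numbers leaning in its favour: they put N6-N5 ahead, though not by enough on every measure for a firm call. On the number of stages, the forecast that the path would run in one stage holds: the path has a single stage. What remains to inspect is the product end, where the two fragments stand apart: 98% into the stretch of the path in which the bonds change, the electronic energy at B3LYP-D3(BJ)/def2-SVP in the gas phase stands at 17.3 kcal/mol above the minimum at the reactant end of the path; C7-C9 is 2.34 Å long (bond order 0.07), N6-N5 is 2.31 Å long (0.06).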